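`Cl[C:2]#[N+:5][O-:7].C1CC[C:9](=[S:3])CC1`

Five atoms make up the ring in which the bonds change: C2, N5, O7, C9 and S3. The reaction as drawn is `Cl[C:2]#[N+:5][O-:7].C1CC[C:9](=[S:3])CC1>>Cl[C:2]1=[N:5][O:7][C:9]2(CCCCC2)[S:3]1`. The step drawn here, read from left to right, is a 1,3-dipolar cycloaddition of a nitrile oxide to a thiocarbonyl group.

Reading this as someone who makes molecules, I start with who is bonded to whom. In `[O-:7][N+:5]#[C:2]Cl` a chlorine sits on C2, C2 is triple-bonded to N5, N5 bears the plus charge and O7 bears the minus charge. The other molecule, `[S:3]=[C:9]1CCCCC1`, is a ring of six carbons with a sulfur double-bonded to one of them. That ring carbon is C9, and the sulfur is S3.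

Two bonds form, C2-S3 and O7-C9, and they close the new ring of `Cl[C:2]1=[N:5][O:7][C:9]2(CCCCC2)[S:3]1`. S3-C9 drops to a single bond. C2-N5 is drawn triple on the left side of the arrow and double on the right. In the drawing of the product, O7 sits between N5 and C9, and S3 sits between C9 and C2. C9 carries four single bonds there, to O7, to S3 and to two ring carbons, and the chlorine is still on C2. N5 and O7 carry no charge in that drawing. The ring of six carbons is drawn intact on both sides.

For the numbers that come next, unless something else is named, barriers are counted from the complex of the two partners and given in electronic energy, in the gas phase, at B3LYP-D3(BJ)/def2-SVP. For the bonds, the bond orders are of Wiberg's kind, in the IAO basis.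

Now follow the path from the reactant end, with an eye on the pairs C2, S3 and O7, C9. In the calculation, 24% of the way along the stretch of the path in which the bonds change, the electronic energy at B3LYP-D3(BJ)/def2-SVP in the gas phase lies 5.5 kcal/mol above the complex of the two partners; C2-S3 measures 2.56 Å (bond order 0.19), O7-C9 measures 2.45 Å (0.15).

Where does the transition state lie? 26% of the stretch of the path in which the bonds change lies before the transition state.

How high does the barrier stand? The climb comes out as a 5.5 kcal/mol barrier above the complex of the two partners, in electronic energy at B3LYP-D3(BJ)/def2-SVP in the gas phase. Beside it stands a 7.3 kcal/mol barrier above the complex of the two partners, in electronic energy at ωB97M-V/def2-TZVP//B3LYP-D3(BJ)/def2-SVP in the gas phase.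

How far have the two forming bonds come at the top? The two forming bonds have made 18% of their change in bond order at the transition state, on average: by that measure (under 40% early, over 60% late) it is early; where it lies on the way, in per cent of the stretch, is another measure. Along the path the bonds change in one stage.

Stay with C2-S3 and O7-C9 past the top. Here, 75% of the way along the stretch of the path in which the bonds change, the electronic energy at B3LYP-D3(BJ)/def2-SVP in the gas phase lies 16.5 kcal/mol below the complex of the two partners; C2-S3 measures 2.01 Å (bond order 0.84), O7-C9 measures 1.84 Å (0.66). From the point at 75% of that stretch the energy has 26.2 kcal/mol yet to fall to the minimum at the product end of the path. For the whole step the calculation finds a -42.7 kcal/mol reaction energy between the minima at the two ends of the path, in electronic energy at B3LYP-D3(BJ)/def2-SVP in the gas phase. For steps of this kind the more reliable ωB97M-V/def2-TZVP puts the reaction energy about 10 kcal/mol lower than B3LYP-D3(BJ)/def2-SVP does, which would make it about -53 kcal/mol for this step.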